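`FC(F)(F)c1ccc([C:3]2=[CH:4][C@H:5]3O[C@@H:7]2[CH:9]=[CH:1]3)cc1`

A: Two bonds have to break, C5-C4 and C7-C3, and none has to form: `FC(F)(F)c1ccc([C:3]2=[CH:4][C@H:5]3O[C@@H:7]2[CH:9]=[CH:1]3)cc1>>FC(F)(F)c1ccc([C:3]#[CH:4])cc1.o1[cH:5][cH:1][cH:9][cH:7]1`.

B: What does the reactant look like around those two bonds?

A: A six-membered carbon ring runs through C3, C4, C5, C1, C9 and C7, and an oxygen bridges C5 and C7. C3 carries the aryl ring with the trifluoromethyl group; C4 carries a hydrogen. C3-C4 and C1-C9 are the two double bonds of the bicycle.

B: And what becomes of them on the right-hand side?

A: C3 and C4 leave as the alkyne, with C3-C4 drawn triple. The oxygen stays on C5 and C7, and with C1 and C9 these atoms make up the five-membered ring of the furan. In that ring C1-C9 drops to a single bond, and C5-C1 and C9-C7 gain double-bond character. The step drawn here, read from left to right, is a retro-Diels-Alder loss of an alkyne from a 7-oxanorbornadiene to a furan.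

B: The two breaking bonds differ as drawn: C7-C3 ends on the carbon with the aryl ring, C5-C4 on the carbon with the hydrogen. On what terms do we follow them?

A: Barriers are counted from the minimum at the reactant end of the path; unless something else is named they are given in electronic energy, in the gas phase, at B3LYP-D3(BJ)/def2-SVP. Bond orders are Wiberg bond orders in the IAO basis.

B: Where do C5-C4 and C7-C3 stand on the way up?

A: In the calculation, 27% into the stretch of the path in which the bonds change, the electronic energy at B3LYP-D3(BJ)/def2-SVP in the gas phase stands at 25.7 kcal/mol above the minimum at the reactant end of the path; C5-C4 is 1.65 Å long (bond order 0.85), C7-C3 is 2.08 Å long (0.60).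

B: Where does the transition state lie?

A: The transition state comes at 54% of the stretch of the path in which the bonds change, and judged by how far the bond changes have come, the transition state is central.

B: How high is the climb to it?

A: The climb comes out as a 34.6 kcal/mol barrier in electronic energy above the minimum at the reactant end of the path at B3LYP-D3(BJ)/def2-SVP in the gas phase. Beside it stands a 41.5 kcal/mol barrier in electronic energy above the minimum at the reactant end of the path at ωB97M-V/def2-TZVP//B3LYP-D3(BJ)/def2-SVP in the gas phase.

B: Which of C5-C4 and C7-C3 has come further at the transition state?

A: At the transition state, C5-C4 is less advanced than C7-C3.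

B: And along the whole stretch: do the two bonds change together, or one after the other?

A: Along the path C7-C3 changes before C5-C4. C7-C3 is half changed at 37% of the stretch of the path in which the bonds change, and C5-C4 is half changed at 57% of that stretch.

B: Where do C5-C4 and C7-C3 stand past the transition state?

A: Then 74% into the stretch of the path in which the bonds change, the electronic energy at B3LYP-D3(BJ)/def2-SVP in the gas phase stands at 29.6 kcal/mol above the minimum at the reactant end of the path; C5-C4 is 2.18 Å long (bond order 0.24), C7-C3 is 2.57 Å long (0.12). The point at 74% of that stretch is not the path's end: its energy stands 24.1 kcal/mol above the minimum at the product end of the path. The step carries a 5.5 kcal/mol reaction energy in electronic energy between the minima at the two ends of the path at B3LYP-D3(BJ)/def2-SVP in the gas phase.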